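`CC(=O)N(C)[C:6]1=[CH:1][CH2:9]S[CH2:5]1`

Both molecules share a five-membered ring of sulfur and four carbons, and only the group on C6 differs between them. In `CC(=O)N(C)[C:6]1=[CH:1][CH2:9]S[CH2:5]1`, the acetyl(methyl)amino member, an amide nitrogen stands on C6. In `COC(=O)C[C:6]1=[CH:1][CH2:9]S[CH2:5]1`, the (methoxycarbonyl)methyl member, C6 carries a methylene group that bears the ester. The acetyl(methyl)amino member reacts as `CC(=O)N(C)[C:6]1=[CH:1][CH2:9]S[CH2:5]1>>CC(=O)N(C)[c:6]1[cH:1][cH:9]s[cH:5]1.[H][H]`, and the (methoxycarbonyl)methyl member carries the same labels. H9-C9 and C5-H5 break and H9-H5 forms. As drawn, C9 and C5 flank the sulfur, and C9-C1 and C6-C5 gain double-bond character while C1-C6 loses some. C6 holds neither departing hydrogen, yet it is bonded to C5, so the varied group sits next to a reacting atom.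

The forecaster reasoned that a saturated carbon would insulate the ester from the ring and leave a barrier close to that of the bare ring. The forecaster expected the amide nitrogen on C6 to conjugate with the C1-C6 double bond and lower the reactant energy. The forecaster thought that this stabilisation would be diluted at the transition state. The forecaster concluded that the reactant should gain more from the nitrogen than the transition state and that the barrier should rise. The forecaster reasoned that a group remote from the breaking bonds should leave a small difference, with the ester-bearing member having the lower barrier.

Unless the sentence names something else, read every energy as electronic energy at ωB97M-V/def2-TZVP on geometries from B3LYP-D3(BJ)/def2-SVP in the gas phase and every barrier as measured from the reactant at its lowest located minimum. For the ordering of the two members, the blind forecast that the (methoxycarbonyl)methyl member would have the lower barrier does not hold: the barrier in electronic energy above the reactant at its lowest located minimum at ωB97M-V/def2-TZVP//B3LYP-D3(BJ)/def2-SVP in the gas phase for the acetyl(methyl)amino member, 62.4 kcal/mol, is lower than that for the (methoxycarbonyl)methyl member, 63.6 kcal/mol. The blind forecast of 1.5 kcal/mol for the gap by which the (methoxycarbonyl)methyl member would lie below the other, both barriers taken in electronic energy above the reactant at its lowest located minimum at ωB97M-V/def2-TZVP//B3LYP-D3(BJ)/def2-SVP in the gas phase, came out 2.7 kcal/mol too large. Between the two members, the barrier in electronic energy above the reactant at its lowest located minimum at ωB97M-V/def2-TZVP//B3LYP-D3(BJ)/def2-SVP in the gas phase of the (methoxycarbonyl)methyl member lies 1.2 kcal/mol above that of the acetyl(methyl)amino member.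

The next questions concern the transition state of each member, beginning with the two carbon-hydrogen bonds: C5-H5 on the carbon beside the substituted one, and H9-C9 on the carbon beyond the sulfur. The bond orders are of Wiberg's kind, in the IAO basis, at B3LYP-D3(BJ)/def2-SVP. H9-C9 and C5-H5 are about equally far along at the transition state of the acetyl(methyl)amino member, and at the transition state of the (methoxycarbonyl)methyl member, H9-C9 and C5-H5 are about equally far along. For the bond-order shares and the evenness of the change, the two members are about the same in the mean share of their change in bond order that the three forming and breaking bonds have made, the share of its change in bond order that H9-H5 has made, the share of its change in bond order that H9-C9 has made, the share of its change in bond order that C5-H5 has made and the synchronicity, all at the transition state. As for the position on the path, the transition state is central in both members.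

At the end of the step stand the substituted thiophene and a hydrogen molecule. The reaction energy in electronic energy between the separate, relaxed molecules of the two sides at ωB97M-V/def2-TZVP//B3LYP-D3(BJ)/def2-SVP in the gas phase for the acetyl(methyl)amino member, 16.1 kcal/mol, and that for the (methoxycarbonyl)methyl member, 16.4 kcal/mol, are about the same. The method behind the geometries has its own pair of barriers, and the barrier in electronic energy above the reactant at its lowest located minimum at B3LYP-D3(BJ)/def2-SVP in the gas phase for the (methoxycarbonyl)methyl member, 60.6 kcal/mol, is higher than that for the acetyl(methyl)amino member, 59.0 kcal/mol.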